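Next to the reacting atoms sits a ring carbon that carries a formyl group and a hydroxymethyl group: `O=C[C@@]1(CO)[NH:2][CH2:1]1>>O=C[C@@]1(CO)[NH2+:2][CH-:1]1`. The steps classed with this one are steps that start from one molecule, taken from two public data sets and computed anew; they share one pattern of bonds with it: a hydrogen-nitrogen bond forms and a carbon-hydrogen bond breaks. In the steps of one class the same bonds change and the same ones share an atom; the members have at most 9 non-hydrogen atoms. The reactant is a neutral molecule built on a three-membered ring made of C1, N2 and that substituted carbon, which is unlabelled and a stereocentre. The substituted carbon is bonded directly to both C1 and N2, and C1 and N2 are bonded to each other, so each reacting atom has the formyl and hydroxymethyl groups two bonds away. C1 is the ring methylene carbon: it bears two hydrogens, one of them H1, and has no substituent of its own. N2 is the ring nitrogen: it bears one hydrogen and is neutral as drawn. H1 starts on C1 and ends on N2. C1-H1 breaks and N2-H1 forms in the same step. New in the product is a pair of formal charges on neighbouring ring atoms: N2 now bears two hydrogens and a positive charge, C1 bears one hydrogen and a negative charge, and the net charge of the molecule is zero. Both barriers count from the minimum at the reactant end of the path, at B3LYP-D3(BJ)/def2-SVP in the gas phase, with geometries and harmonic frequencies of that level; in this class one molecule passes through the saddle point. No vibration is ever at rest; what all of them keep at absolute zero is the zero-point energy, and its change enters the barrier. A correction of -3.6 kcal/mol leads from this step's barrier of 64.0 kcal/mol in electronic energy to 60.4 kcal/mol with zero-point energy. 197 of this class's steps give a median correction of -3.7 kcal/mol; their middle four fifths span -4.3 kcal/mol to -3.2 kcal/mol; the step told here lies inside that range. With 3.7 kcal/mol taken off, the electronic barrier met the barrier with zero-point energy within 0.6 kcal/mol in at least four of five counted steps; the same serves for a further step of the class. On this step the rule predicts 60.3 kcal/mol, the calculation finds 60.4 kcal/mol, 0.1 kcal/mol away, inside the margin.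

How often such an estimate holds was counted on some computed cases of the class; for further cases it may hold less often.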